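`CC(=O)N(C)[C@@]1(C)C[C@@H:3]2[CH:6]=[CH:2][C@H:5]1[C:1](=O)[O:9]2`

The bonds to be made and broken run between the labelled atoms C1, C2, C3, C5, C6 and O9 of this reaction: `CC(=O)N(C)[C@@]1(C)C[C@@H:3]2[CH:6]=[CH:2][C@H:5]1[C:1](=O)[O:9]2>>O=[C:1]=[O:9].CC(=O)N(C)[C@@]1(C)C[CH:3]=[CH:6][CH:2]=[CH:5]1`. As drawn, from left to right, this step is a retro-Diels-Alder loss of carbon dioxide from the bicyclic adduct of a 2-pyrone and an alkene.

Two bonds break, C5-C1 and C3-O9. No bond joins two atoms that are unbonded in the reactant; every other change is a change of bond order between atoms already joined.

The reactant is a bicycle with C3 and C5 as its bridgeheads, each bearing one hydrogen. Three bridges of two atoms link them, and any two of these bridges close a six-membered ring. In the first bridge, C6 sits on C3, C2 sits on C5, and a double bond joins C2 and C6. The second bridge is the lactone: O9 sits on C3, the carbonyl carbon C1 sits on C5, and C1 is bonded to O9 and carries a doubly bonded oxygen. The third bridge has a methylene group on C3 and a quaternary carbon on C5. That quaternary carbon bears a methyl group and an amide nitrogen, and the nitrogen in turn carries a methyl group and an acetyl group. None of the bonds around the quaternary carbon changes.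

Once C5-C1 and C3-O9 have broken, the lactone bridge leaves as one unit. O9-C1 rises to a double bond, so C1 bears two double bonds to oxygen in carbon dioxide. In the carbon ring, C5-C2 rises to a double bond, C6-C3 rises to a double bond, and C2-C6 drops to a single bond. This ring is the new molecule, a diene in which C3 and C5 are alkene carbons, each still holding its hydrogen.

Both barriers count from the reactant at its lowest located minimum, at B3LYP-D3(BJ)/def2-SVP, with geometries and harmonic frequencies of that level, as an ideal gas at 298.15 K and 1 atm; in this class one molecule passes through the saddle point. Added here are the changes in zero-point energy and thermal enthalpy and the entropy term, which is minus the temperature times the change in entropy. This reaction's barrier: 30.7 kcal/mol in electronic energy, 27.5 kcal/mol in free energy; the correction is -3.2 kcal/mol. The entropy term alone comes to -0.9 kcal/mol: a single molecule keeps its translation and nearly all its rotation on the way to the saddle point. 59 reactions counted for the class: a median correction of -3.1 kcal/mol, four in five between -3.6 kcal/mol and -2.7 kcal/mol; here it lies inside that range. For a further reaction of the class: its electronic barrier less 3.1 kcal/mol, margin 0.5 kcal/mol: enough in at least four of five counted reactions. For this reaction the median correction gives 27.6 kcal/mol, the computed barrier 27.5 kcal/mol: a gap of 0.1 kcal/mol, inside the margin.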